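Student: When somebody quotes "the barrier" for this cycloaddition, which number do they mean?

Let us look at the molecules before any number. The diene `FC(F)(F)/[CH:7]=[CH:9]/[CH:3]=[CH2:1]` carries a trifluoromethyl group on C7, while its other end, C1, is a plain methylene. The partner `O=C1OC(=O)[CH:5]=[CH:8]1` is a five-membered anhydride ring in which C5 and C8 each sit next to a carbonyl group. In `O=C1OC(=O)[C@@H:5]2[C@@H:7](C(F)(F)F)[CH:9]=[CH:3][CH2:1][C@H:8]12` the new bonds are C1-C8 and C7-C5. The bond C3-C9 rises to a double bond. Each of C1-C3, C9-C7 and C8-C5 drops to a single bond. The reacting atoms form a ring of six at the transition state, and the path treated is the exo one.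

What would one expect from the structures alone? The forecaster reasoned that the trifluoromethyl group makes the diene poor in electrons. It reasoned that such a diene pairs badly with a partner whose two carbonyl groups also pull electrons away, so that the barrier should lie above that of the unsubstituted diene. For the reaction energy, the forecaster argued that two pi bonds are traded for two sigma bonds, which should release much energy, and it thought that the trifluoromethyl group would take a little of that gain away.

Now the convention: what follows is electronic energy at ωB97M-V/def2-TZVP on geometries from B3LYP-D3(BJ)/def2-SVP in the gas phase wherever nothing else is named, with each barrier counted from the separated molecules. At the saddle point the calculation finds a barrier of 18.8 kcal/mol in electronic energy above the separated molecules at ωB97M-V/def2-TZVP//B3LYP-D3(BJ)/def2-SVP in the gas phase. On the height of the climb, the blind forecast of 24.0 kcal/mol for the barrier in electronic energy above the separated molecules at ωB97M-V/def2-TZVP//B3LYP-D3(BJ)/def2-SVP in the gas phase lies 5.2 kcal/mol over the calculated value. The product side closes with a reaction energy in electronic energy between the separate, relaxed molecules of the two sides at ωB97M-V/def2-TZVP//B3LYP-D3(BJ)/def2-SVP in the gas phase that comes to -47.7 kcal/mol. The blind forecast of -36.0 kcal/mol for the reaction energy in electronic energy between the separate, relaxed molecules of the two sides at ωB97M-V/def2-TZVP//B3LYP-D3(BJ)/def2-SVP in the gas phase lies 11.7 kcal/mol over the calculated value.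

The starting point of the count is the next thing that can be changed. The two partners can form a complex, and from that zero the same saddle point shows a barrier of 21.6 kcal/mol in electronic energy above the complex of the two partners at ωB97M-V/def2-TZVP//B3LYP-D3(BJ)/def2-SVP in the gas phase. At the geometry's own level, counted from the complex of the two partners the barrier in electronic energy at B3LYP-D3(BJ)/def2-SVP in the gas phase is 5.4 kcal/mol higher than counted from the separated molecules. The depth of the complex is no sharp number here: in a double-zeta basis close partners borrow each other's basis functions, and that lowers both the complex and the transition state by a few kcal/mol against the separated molecules.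

The other thing to change is the level of theory, with the geometries kept as they are: on the geometries optimised at B3LYP-D3(BJ)/def2-SVP, the saddle point's and those of the minima on both sides, the barrier in electronic energy above the separated molecules in the gas phase comes to 11.1 kcal/mol at B3LYP-D3(BJ)/def2-SVP, 21.1 kcal/mol at B3LYP/6-31G(d), 16.1 kcal/mol at M06-2X/6-311+G(d,p), 13.5 kcal/mol at M06-2X/6-31G(d) and 18.8 kcal/mol at ωB97M-V/def2-TZVP. As shifts against the geometry's own level, set against B3LYP-D3(BJ)/def2-SVP, B3LYP/6-31G(d)//B3LYP-D3(BJ)/def2-SVP raises the barrier, counted from the separated molecules, by 10.0 kcal/mol, both in electronic energy in the gas phase. For the second functional with its triple-zeta basis, set against B3LYP-D3(BJ)/def2-SVP, M06-2X/6-311+G(d,p)//B3LYP-D3(BJ)/def2-SVP raises the barrier, counted from the separated molecules, by 5.1 kcal/mol, both in electronic energy in the gas phase.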